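`FC(F)(F)c1cccc(-c2cc[n:7]cc2)c1.[CH2:8]1[O:5][O:9]1`

Notes to self on this step. N7 is the ring nitrogen of a pyridine: it carries no substituent and has a ring CH carbon on either side. The ring carbon opposite N7 carries a phenyl ring, and that phenyl ring has a trifluoromethyl group at its meta position. O5 sits in a three-membered ring with O9 and C8, and C8 is a methylene carbon. The reaction as drawn: `FC(F)(F)c1cccc(-c2cc[n:7]cc2)c1.[CH2:8]1[O:5][O:9]1>>FC(F)(F)c1cccc(-c2cc[n+:7]([O-:5])cc2)c1.[CH2:8]=[O:9]`. As drawn, from left to right, this step is an oxidation of a pyridine at nitrogen to its N-oxide by a dioxirane.

Reading the drawing: N7-O5 forms, O5-O9 breaks, O5-C8 breaks, and O9-C8 rises to a double bond. O5 leaves the ring and ends up on N7, while O9 stays on C8.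

The forecaster reasoned that the N7 lone pair would attack O5 along the axis of the weak O5-O9 bond. It argued that the driving force should be large, so the transition state should be early. The forecaster expected O5-O9 to lengthen first, and it reasoned that O5-C8 should stay intact until N7 had captured O5. The forecaster pictured a recognisable second phase behind the transition state, which would give the path two stages. The forecaster judged dioxiranes to be very reactive oxidants. It thought the remote trifluoromethyl group should reduce the nucleophilicity of N7 and raise the barrier.

Now the path. For the energies, unless the sentence names something else, read every energy as electronic energy at B3LYP-D3(BJ)/def2-SVP in the gas phase and every barrier as measured from the complex of the two partners. For the bonds, by bond order is meant the Wiberg bond order in the IAO basis.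

Watch the three bonds at O5. 4% into the stretch of the path in which the bonds change, the electronic energy at B3LYP-D3(BJ)/def2-SVP in the gas phase stands at 9.2 kcal/mol above the complex of the two partners; N7-O5 is 2.18 Å long (bond order 0.10), O5-O9 is 1.57 Å long (0.86), O5-C8 is 1.37 Å long (0.96).

Where does the transition state lie? The transition state lies at 45% of the stretch of the path in which the bonds change. How high does it stand? The calculation finds a 25.7 kcal/mol barrier at ωB97M-V/def2-TZVP//B3LYP-D3(BJ)/def2-SVP in the gas phase, in electronic energy, above the complex of the two partners. Beside that stands a 17.1 kcal/mol barrier at B3LYP-D3(BJ)/def2-SVP in the gas phase, in electronic energy, above the complex of the two partners. The blind forecast of 15.0 kcal/mol for the barrier in electronic energy above the complex of the two partners at B3LYP-D3(BJ)/def2-SVP in the gas phase lies 2.1 kcal/mol under the calculated value. The blind forecast that the transition state would be early holds: judged by how far the bond changes have come at the transition state, 37% on average (under 40% early, over 60% late), the transition state is early; the per cent of the stretch says where it lies on the way, which is another measure.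

Do the bonds change together or one after the other? The blind forecast that O5-O9 would change before O5-C8 along the path holds: along the path O5-C8 lags behind O5-O9. The three midpoints, bond by bond: O5-O9 is half changed at 40% of the stretch of the path in which the bonds change, N7-O5 is half changed at 51% of that stretch, and O5-C8 is half changed at 68% of that stretch. On the shape of the path, the blind forecast that the path would run in two stages does not hold: the path runs in one stage.

Beyond the transition state, look again at N7-O5, O5-O9 and O5-C8. 73% into the stretch of the path in which the bonds change, the electronic energy at B3LYP-D3(BJ)/def2-SVP in the gas phase stands at 1.8 kcal/mol below the complex of the two partners; N7-O5 is 1.44 Å long (bond order 1.02), O5-O9 is 2.23 Å long (0.12), O5-C8 is 1.68 Å long (0.45). The path goes on beyond the point at 73% of that stretch: the energy there is still 35.3 kcal/mol above the minimum at the product end of the path. The step as a whole carries a reaction energy of -37.1 kcal/mol at B3LYP-D3(BJ)/def2-SVP in the gas phase, in electronic energy, between the minima at the two ends of the path. With the geometries unchanged, a better level, ωB97M-V/def2-TZVP, gives this step a reaction energy of -29.9 kcal/mol.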